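`Clc1cccc([C@@H:3]2[CH:7]=[CH:4][CH2:1][CH:8]=[CH:2]2)c1`

Take this ring with its chlorophenyl group: what does the step do to it, and how high is the climb?

Let us begin with what the drawing tells us, before any energy comes in. The central ring has six atoms. Read round it by their labels: C3, C7, C4, C1, C8, C2, and back to C3. Two saturated carbons face each other across this ring, C3 and C1. C3 carries one hydrogen, H3, and the chlorophenyl group. C1 carries H1, a second hydrogen and no other group. C7 and C2 stand next to C3, C4 and C8 stand next to C1, and these four carbons make up the two double bonds of the ring, C7-C4 and C8-C2. So each saturated carbon has a double bond on either side. The chlorine sits on the outer ring, and it is joined to none of the reacting atoms.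

The step as drawn is `Clc1cccc([C@@H:3]2[CH:7]=[CH:4][CH2:1][CH:8]=[CH:2]2)c1>>Clc1cccc(-[c:3]2[cH:7][cH:4][cH:1][cH:8][cH:2]2)c1.[H][H]`. The step drawn here, read from left to right, is a loss of dihydrogen from a cyclohexa-1,4-diene to an arene.

Now compare the two sides. H3 leaves C3 and H1 leaves C1, so H3-C3 and C1-H1 break, and the two hydrogens join in a new bond, H3-H1. The central ring ends as a benzene ring: C3-C7, C3-C2, C4-C1 and C1-C8 gain double-bond character, while C7-C4 and C8-C2 give some of theirs up. The bond from C3 to the chlorophenyl group is missing from the list of changes, and so is the bond to chlorine.

What should one expect from these structures alone? The forecaster reasoned that two strong carbon-hydrogen bonds would have to be partly broken before H3-H1 and the benzene ring could pay the energy back. The chlorophenyl group was thought to make H3-C3 weaker than C1-H1. The forecaster expected a barrier a little below that of the same ring without the group. It also expected the weaker H3-C3 to lengthen ahead of both C1-H1 and H3-H1. The forecaster reasoned that the transition state would sit roughly midway between the two ends of the path. It pictured six electrons moving in a cycle, and it concluded that one transition state would carry the whole change in a single concerted stage.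

Now we can turn to the calculation, and two conventions come in here. The level is B3LYP-D3(BJ)/def2-SVP in the gas phase and the energies are given in electronic energy, unless something else is named; a barrier is counted from the minimum at the reactant end of the path. By bond order is meant the Wiberg bond order in the IAO basis, by charge the IAO charge.

Along the path, keep your eye on the three bonds at the two hydrogens: H3-H1, H3-C3 and C1-H1. Each point we stop at gives a place in the stretch, an energy, and then a length and a bond order for each of these bonds. Here is where the atoms stand at a point on the way up. At 26% of the stretch of the path in which the bonds change the electronic energy at B3LYP-D3(BJ)/def2-SVP in the gas phase is 42.1 kcal/mol above the minimum at the reactant end of the path, with H3-H1 at 1.20 Å (bond order 0.24), H3-C3 at 1.40 Å (0.62), C1-H1 at 1.35 Å (0.65).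

Next comes the saddle point, with the question of its height. The calculation gives a barrier in electronic energy above the minimum at the reactant end of the path at B3LYP-D3(BJ)/def2-SVP in the gas phase that comes to 45.3 kcal/mol. Right beside that comes a barrier in electronic energy above the minimum at the reactant end of the path at ωB97M-V/def2-TZVP//B3LYP-D3(BJ)/def2-SVP in the gas phase that comes to 48.7 kcal/mol. For the height, the blind forecast of 42.0 kcal/mol for the barrier in electronic energy above the minimum at the reactant end of the path at B3LYP-D3(BJ)/def2-SVP in the gas phase lies 3.3 kcal/mol under the calculated value.

Where does the transition state lie on the path? The transition state lies at 36% of the stretch of the path in which the bonds change. The blind forecast that the transition state would be central holds: judged by how far the bond changes have come, the transition state is central.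

Do the two carbon-hydrogen bonds change one after the other? Along the path H3-C3 and C1-H1 change together. At the transition state, H3-C3 and C1-H1 are about equally far along. Then the bond between the two hydrogens comes into the question. As to the sequence, the blind forecast that H3-C3 would change before H3-H1 along the path has the numbers leaning for it: the bond orders at our stop on the way up put H3-C3 ahead, though the lead is not wide enough on every measure for a firm call.

And the shape of the whole path? The forecast that the path would run in one stage holds: the path has a single stage.

Now follow the same three bonds past the saddle point, to the far side of the stretch in which they change. Compare each length and each bond order with the ones at our stop on the way up. At 95% of the stretch of the path in which the bonds change the electronic energy at B3LYP-D3(BJ)/def2-SVP in the gas phase is 19.7 kcal/mol above the minimum at the reactant end of the path, with H3-H1 at 0.77 Å (bond order 0.93), H3-C3 at 2.08 Å (0.05), C1-H1 at 2.06 Å (0.05). At 95% of that stretch the path is not yet at its end: the energy there lies 26.0 kcal/mol above the minimum at the product end of the path. Overall, the step has a reaction energy of -6.3 kcal/mol in electronic energy between the minima at the two ends of the path at B3LYP-D3(BJ)/def2-SVP in the gas phase.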